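A: Start with the drawn reactants, `C=C/[CH:1]=[C:6](\[CH:4]=[CH:2]/[CH3:8])c1ccc(C(F)(F)F)cc1` and `C=C/[CH:1]=[C:6](Cl)\[CH:4]=[CH:2]/[CH3:8]`. The varied group sits on C6: a 4-(trifluoromethyl)phenyl ring in one member, a chloro group in the other. C6 is bonded directly to C1, the carbon that takes up H8, and to C4.

B: Which bonds change, and does the group sit on any of them?

A: The H8-C1 bond forms and the H8-C8 bond breaks. C8-C2 rises to a double bond, and so does C4-C6. C2-C4 drops to a single bond, and so does C6-C1. The group itself stays on C6, an atom that gains no bond to hydrogen and loses none. Two of the bonds that change order run from that atom.

B: From the structures alone, what would one expect of the change?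

A: The forecaster reasoned that the group would enter none of the changing bonds and that its influence would be indirect. It expected the aryl ring to stabilise the delocalised, partly radical-like framework at the transition state and to lower the barrier a little. It thought the mild pull of the ring should assist a hydrogen with some hydridic character. The forecaster expected the chloro group to stay close to neutral, with no large conjugative help to offer. It judged that neither effect would be large and that the gap would be small but real, in favour of the aryl member.

Now the barriers in the calculation. Energies are given in electronic energy at ωB97M-V/def2-TZVP//B3LYP-D3(BJ)/def2-SVP in the gas phase, unless something else is named, and a barrier is counted from the reactant at its lowest located minimum. The barrier in electronic energy above the reactant at its lowest located minimum at ωB97M-V/def2-TZVP//B3LYP-D3(BJ)/def2-SVP in the gas phase of the chloro member lies 1.2 kcal/mol above that of the 4-(trifluoromethyl)phenyl member. The blind forecast that the 4-(trifluoromethyl)phenyl member would have the lower barrier holds: the barrier in electronic energy above the reactant at its lowest located minimum at ωB97M-V/def2-TZVP//B3LYP-D3(BJ)/def2-SVP in the gas phase for the 4-(trifluoromethyl)phenyl member, 40.7 kcal/mol, is lower than that for the chloro member, 41.9 kcal/mol.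

B: And the size of the gap?

A: The blind forecast of 1.5 kcal/mol for the gap by which the 4-(trifluoromethyl)phenyl member would lie below the other, both barriers taken in electronic energy above the reactant at its lowest located minimum at ωB97M-V/def2-TZVP//B3LYP-D3(BJ)/def2-SVP in the gas phase, came out 0.3 kcal/mol too large, which counts as a hit.

B: Now the transition states. The group stands next to C1. The next bonds to ask about are H8-C1 and H8-C8. How far has each come in the 4-(trifluoromethyl)phenyl member?

A: The bond orders are of Wiberg's kind, in the IAO basis, at B3LYP-D3(BJ)/def2-SVP. H8-C8 and H8-C1 are about equally far along at the transition state of the 4-(trifluoromethyl)phenyl member.

B: And with the chloro member beside it?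

A: The two members are about the same in the mean share of their change in bond order that the two forming and breaking bonds have made, the share of its change in bond order that H8-C1 has made, the share of its change in bond order that H8-C8 has made and the synchronicity, all at the transition state. The transition state is central in both members.

B: Where does the step end?

A: In the calculation, the reaction energy in electronic energy between the separate, relaxed molecules of the two sides at ωB97M-V/def2-TZVP//B3LYP-D3(BJ)/def2-SVP in the gas phase for the 4-(trifluoromethyl)phenyl member, 3.7 kcal/mol, and that for the chloro member, 3.4 kcal/mol, are about the same.

B: Last, the level of the geometries: what do the two barriers look like there?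

A: Computed there, the barrier in electronic energy above the reactant at its lowest located minimum at B3LYP-D3(BJ)/def2-SVP in the gas phase for the 4-(trifluoromethyl)phenyl member, 37.7 kcal/mol, and that for the chloro member, 38.5 kcal/mol, are about the same.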